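The diazo compound `CC[C:9](C)=[N+:4]=[N-:2]` carries a methyl group and an ethyl group on C9, the carbon bonded to N4, and N2 is the terminal nitrogen of the diazo unit. The alkene `O=[N+]([O-])[CH:5]=[CH2:3]` has its nitro group on C5, while C3 is the methylene end with no substituent. Each drawn product is a five-membered ring of C9, N4, N2, C3 and C5. In all of them C9-N4 drops to a single bond and C5-C3 drops to a single bond. The fork lies in the new bonds. On paths 3 and 4, C9-C5 forms and N2-C3 forms, and the nitro-bearing ring carbon is then bonded directly to the carbon with the methyl and ethyl groups. Path 4, with labels, is `CC[C:9](C)=[N+:4]=[N-:2].O=[N+]([O-])[CH:5]=[CH2:3]>>CC[C@:9]1(C)[N:4]=[N:2][CH2:3][C@@H:5]1[N+](=O)[O-]`. On paths 1 and 2, C9-C3 forms and N2-C5 forms, and the nitro-bearing ring carbon is then bonded to N2. Path 1, with labels, is `CC[C:9](C)=[N+:4]=[N-:2].O=[N+]([O-])[CH:5]=[CH2:3]>>CC[C@:9]1(C)[N:4]=[N:2][C@H:5]([N+](=O)[O-])[CH2:3]1`. Within each pair the bonds are the same. C9 and C5 are stereocentres in every product, and the two paths of a pair differ in relative configuration. The four products are `CC[C@]1(C)N=NC[C@@H]1[N+](=O)[O-]` from path 4, `CC[C@@]1(C)C[C@@H]([N+](=O)[O-])N=N1` from path 1, `CC[C@@]1(C)N=NC[C@@H]1[N+](=O)[O-]` from path 3 and `CC[C@@]1(C)C[C@H]([N+](=O)[O-])N=N1` from path 2.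

From the structures alone, the forecaster reasoned that C9 would be the nucleophilic end of the dipole and that the nitro group would make C3 the electron-poor site of the alkene. It expected C9-C3 to form most readily, with N2 attaching to C5. The forecaster argued that paths 3 and 4 would fight the polarity of both partners and would force the quaternary centre against the nitro group. Both effects should raise those two barriers above those of paths 1 and 2. The forecaster reasoned that the ethyl group would ask for more room than the methyl group, so each pair should favour the product with the nitro group away from it. It thought that path 2 would have the nitro group opposite the ethyl group and that path 1 would have it on the ethyl side; that difference should leave path 2 below path 1. The forecaster expected that path 3 would lie below path 4, where the nitro group would stand beside the ethyl group on adjacent atoms. Unless something else is named, an energy here is an electronic energy at ωB97M-V/def2-TZVP on geometries from B3LYP-D3(BJ)/def2-SVP in the gas phase, and a barrier is counted from the separated molecules. The blind forecast that the barriers would rise in the order path 2, path 1, path 3 and path 4 holds as far as the calculation tells them apart: in rising order of the barrier in electronic energy above the separated molecules at ωB97M-V/def2-TZVP//B3LYP-D3(BJ)/def2-SVP in the gas phase: path 2, 1.8 kcal/mol, and path 1, 1.9 kcal/mol, about the same; path 3, 3.1 kcal/mol, and path 4, 3.3 kcal/mol, about the same.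

The reacting atoms form a ring of five atoms at each transition state. For these structures, bond orders are Wiberg bond orders in the IAO basis and charges are IAO charges, at B3LYP-D3(BJ)/def2-SVP. Path 4 comes with 2.33 Å for C9-C5 and 2.10 Å for N2-C3 at the transition state of path 4. Path 1 shows 2.16 Å for C9-C3 and 2.47 Å for N2-C5 at the transition state of path 1, and C9-C3 is further along than N2-C5 at the transition state of path 1. Path 3 comes with 2.33 Å for C9-C5 and 2.10 Å for N2-C3 at the transition state of path 3. Path 2 shows 2.16 Å for C9-C3 and 2.47 Å for N2-C5 at the transition state of path 2, and at the transition state of path 2, N2-C5 is less advanced than C9-C3. The transition state is early in all four paths.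

Pairing the paths by their new bonds, the barrier in electronic energy above the separated molecules at ωB97M-V/def2-TZVP//B3LYP-D3(BJ)/def2-SVP in the gas phase of path 2 and that of path 1 lie 0.1 kcal/mol apart, which counts as about the same, and path 2 and path 1 lie too close to name a winner. Across the pairs, the barrier in electronic energy above the separated molecules at ωB97M-V/def2-TZVP//B3LYP-D3(BJ)/def2-SVP in the gas phase of path 3 lies 1.3 kcal/mol above that of path 2. In the same comparison, the barrier in electronic energy above the separated molecules at ωB97M-V/def2-TZVP//B3LYP-D3(BJ)/def2-SVP in the gas phase of path 4 lies 1.5 kcal/mol above that of path 2. The series as a whole shows a range of 1.5 kcal/mol between the lowest and the highest value of the barrier in electronic energy above the separated molecules at ωB97M-V/def2-TZVP//B3LYP-D3(BJ)/def2-SVP in the gas phase in the series. The products also differ among themselves: in rising order of the reaction energy in electronic energy between the separate, relaxed molecules of the two sides at ωB97M-V/def2-TZVP//B3LYP-D3(BJ)/def2-SVP in the gas phase: path 3, -45.1 kcal/mol; path 4, -44.0 kcal/mol, and path 2, -43.3 kcal/mol, and path 1, -43.0 kcal/mol, about the same.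

Now the atoms of the transition states. Of the alkene carbons, path 4 has C3 with a charge of -0.27 e at the transition state of path 4 and C5 with a charge of -0.15 e. Path 1 has C3 with a charge of -0.27 e at the transition state of path 1 and C5 with a charge of -0.16 e. At the terminal nitrogen, path 1 has N2 with a charge of -0.07 e, and path 4 has N2 with a charge of -0.09 e at the transition state of path 4. C9 forms a new carbon-carbon bond on all four paths. In rising order of the charge on C9 at the transition state: path 1, 0.04 e, and path 2, 0.04 e, about the same; path 3, 0.07 e, and path 4, 0.07 e, about the same. Does the charge on C9 at the transition state go along with the barrier?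

Among the four paths, in every pair that differs in both, the lower barrier in electronic energy above the separated molecules at ωB97M-V/def2-TZVP//B3LYP-D3(BJ)/def2-SVP in the gas phase goes with the less positive charge on C9 at the transition state.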